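Let us put the reactant on the board, `[H]/N=[C:7]1\C[NH:2][C:4](=O)[CH2:1]1`, and read what sits on the reacting atoms. It is a five-membered ring. N2 carries a hydrogen and is bonded to the carbonyl carbon C4 on one side and to an unlabelled ring methylene on the other. That methylene is bonded to C7, which carries the exocyclic imine nitrogen. C7 is also bonded to the methylene C1, and C1 goes back to C4. The products are `[H]/N=[C:7]1\C[NH:2]1`, a three-membered ring that keeps the imine, and `O=[C:4]=[CH2:1]`, which carries off C4 and C1. So N2-C7 forms across the ring, C1-C7 breaks, and N2-C4 breaks. The four reacting atoms N2, C7, C1 and C4 make a ring of four atoms at the transition state.

What would one expect from the drawing alone? The forecaster reasoned that C7 is the electrophilic site and that N2 is the only nucleophile in the ring. It reasoned that N2 would lean toward C7 to begin things, and that C1-C7 would give way once the new bond was made. The forecaster pictured an attack stage and then a fragmentation stage through a single transition state. The forecaster judged the products costly against the reactant, so the transition state should lie late. The barrier was expected to be that of an amide ring fragmentation giving the two-carbon fragment, with the three-membered ring closure on top.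

Now we walk the path, and we fix our conventions: barriers are counted from the minimum at the reactant end of the path; unless something else is named they are given in electronic energy, in the gas phase, at B3LYP-D3(BJ)/def2-SVP. For the bonds, bond orders are Wiberg bond orders in the IAO basis and charges are IAO charges.

Where does the top lie? In the calculation the transition state comes at 44% of the stretch of the path in which the bonds change. The climb to it comes out as a 104.0 kcal/mol barrier in electronic energy above the minimum at the reactant end of the path at B3LYP-D3(BJ)/def2-SVP in the gas phase. On the same geometries the calculation gives a 106.4 kcal/mol barrier in electronic energy above the minimum at the reactant end of the path at ωB97M-V/def2-TZVP//B3LYP-D3(BJ)/def2-SVP in the gas phase. On the height, the blind forecast of 58.0 kcal/mol for the barrier in electronic energy above the minimum at the reactant end of the path at B3LYP-D3(BJ)/def2-SVP in the gas phase came out 46.0 kcal/mol too low. On the position, the blind forecast that the transition state would be late does not hold: judged by how far the bond changes have come, the transition state is central.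

Just past the top we look at all three bonds of the four-atom ring at once: at 51% of the stretch of the path in which the bonds change the electronic energy at B3LYP-D3(BJ)/def2-SVP in the gas phase is 102.7 kcal/mol above the minimum at the reactant end of the path, with N2-C7 at 1.51 Å (bond order 0.80), C1-C7 at 2.23 Å (0.28), N2-C4 at 1.56 Å (0.75).

Do the three bonds change as one? The calculation finds that along the path N2-C4 lags behind N2-C7. Likewise along the path N2-C4 lags behind C1-C7. For the other pair, the blind forecast that N2-C7 would change before C1-C7 along the path stays open: the calculation does not settle it. On the shape of the path, the forecast that the path would run in two stages does not hold: the path has a single stage.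

What remains to look at is the amide bond and the distance between the two fragments at the product end: at 100% of the stretch of the path in which the bonds change the electronic energy at B3LYP-D3(BJ)/def2-SVP in the gas phase is 78.4 kcal/mol above the minimum at the reactant end of the path, with N2-C7 at 1.37 Å (bond order 1.07), C1-C7 at 3.02 Å (0.00), N2-C4 at 2.24 Å (0.14).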